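`[Pd+:3]<-1<-2(<-[P:4](C)(c3ccccc3[P:1]1(C)C)C)([c:6]1cc(cc(c1)N1C(=O)[C@@H]3CCCC[C@@H]3C1=O)Cl)<-[CH2:2]=[CH2:5]2`

Next to the palladium Pd3 sit the phosphorus atoms P1 and P4, the aryl carbon C6 and the ethene carbons C2 and C5, in this cationic aryl ethene palladium complex and its product: `[Pd+:3]<-1<-2(<-[P:4](C)(c3ccccc3[P:1]1(C)C)C)([c:6]1cc(cc(c1)N1C(=O)[C@@H]3CCCC[C@@H]3C1=O)Cl)<-[CH2:2]=[CH2:5]2>>[Pd+:3]<-1<-2<-3(<-[P:1](c4ccccc4[P:4]1(C)C)(C)C)[CH2:2][CH2:5][c:6]13cc(cc(N3C([C@H]4CCCC[C@H]4C3=O)=O)[cH]12)Cl`. Arrows in the drawing mark atoms through which ligands lend electrons to the metal, and neighbouring carbons with arrows are held side-on as one unit. At the start Pd3 holds bis(dimethylphosphino)benzene. The chelate ring through P1 and P4 has five members. The ring on C6 carries a chlorine and an imide nitrogen, and that imide is a five-membered ring fused to a six-membered carbocycle. OrbMol v2 (a neural network potential) yielded the coordinates and energies. The complex is a cation with one charge, taken without a counterion. In kind, the step is an insertion of an alkene into a bond between cationic palladium and an aryl carbon. In the drawing C6-C5 forms while Pd3-C5 breaks and Pd3-C6 loosens. After the step the chain C2-C5 links Pd3 to C6. This is a single step of the cycle, from a complex treated as already formed. At the start C6 stands across Pd3 from P1, at the end C2 from P4; forms with the ligands rearranged were not examined. The alkene starts in the plane of the other ligands, so no turn from an upright form is in the barrier.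

The forecaster had the drawing, the kind of step, the method and a note on the starting form, and no number. The forecaster reasoned that plain ethene carried no substituents to meet the small methyl groups of the chelate, so crowding counted for little. The forecaster judged that strong phosphorus donors left the cationic metal less electrophilic than a nitrogen chelate would, which pointed to a middling barrier. An aryl group, the forecaster judged, migrated easily, since its pi system could tilt and keep contact with the metal as the new bond formed, and this placed the barrier below that of a methyl shift. The chlorine and the imide withdrew some electron density from the ring, yet the forecaster gave them only a minor effect. The forecaster reasoned that an alkene pi bond and a metal-aryl bond were traded for a carbon-carbon sigma bond and a metal-alkyl bond, and that renewed arene contact recovered some stabilisation in the cation, which made the step clearly downhill. The saddle point was pictured as a tight cyclic arrangement, with the new bond well inside a van der Waals contact yet clearly unformed, and the metal-aryl bond only a little stretched.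

The calculation gives the following geometry. C6-C5 is 2.71 Å before the step, 2.03 Å at the saddle point and 1.52 Å after the step. Pd3-C6 runs from 2.06 Å before the step to 2.13 Å in the transition structure. Before the step Pd3-C5 is 2.33 Å, at the transition state 2.29 Å, after the step 2.72 Å. At the transition state Pd3-C2 is 2.11 Å, after the step 2.06 Å. C2-C5 passes from 1.36 Å through 1.43 Å at the saddle to 1.53 Å. Pd3-P1 is 2.34 Å before the step, 2.27 Å in the transition state and 2.21 Å after the step. Before the step Pd3-P4 is 2.26 Å, at the transition state 2.30 Å, after the step 2.35 Å. OrbMol v2 imitates ωB97M-V/def2-TZVPD; a small network taught at that level on like steps corrected its electronic energies. The ring that moved stays on Pd3 at the end, side-on through C6 and its neighbour. Gas-phase electronic energy is meant, measured from the starting form. The step has a 10.4 kcal/mol barrier. One initial conformer underlies the barrier. Counted from the start, the final form is 18.4 kcal/mol lower.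

The verdicts follow. The guess for the barrier, 14.0 kcal/mol, proved 3.6 kcal/mol too high. For the end minus the start the forecast came to -18.0 kcal/mol, 0.4 kcal/mol too high. For C6-C5 at the saddle point the guess, 2.03 Å, equals what was computed. For Pd3-C6 at the transition state the guess, 2.13 Å, equals what was computed.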